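Let us start with what is drawn on the board, `CN(C)[C:6](/[CH:7]=[CH:4]\[CH:3]=[CH2:8])=[CH2:2]`. The chain of six carbons runs C2, C6, C7, C4, C3, C8. Both ends, C2 and C8, are methylene carbons. C6 carries a dimethylamino group, and it is the neighbour of the terminus C2. The product is `CN(C)[C:6]1=[CH:7][CH:4]=[CH:3][CH2:8][CH2:2]1`, a six-membered ring with the dimethylamino group still on C6. C8-C2 forms. C8-C3, C4-C7 and C6-C2 each drop to a single bond, while C3-C4 and C7-C6 each rise to a double bond.

What would one say before seeing any energy? The forecaster reasoned that the chain must twist about its single bonds out of its extended lowest minimum, and that this cost would be part of the barrier. It reasoned that the amino group would push charge toward the nearby terminus and polarize the new bond, so the barrier was expected to sit somewhat under that of an unsubstituted triene. For the reaction energy, the forecaster argued that a pi bond would be traded for a sigma bond. It thought that the amino group would stay conjugated in the ring, so a clearly downhill closure was expected.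

Now we need a convention for our energies: unless something else is named, an energy here is an electronic energy at ωB97M-V/def2-TZVP on geometries from B3LYP-D3(BJ)/def2-SVP in the gas phase, and a barrier is counted from the reactant at its lowest located minimum. For this closure we write on the board a barrier of 30.0 kcal/mol in electronic energy above the reactant at its lowest located minimum at ωB97M-V/def2-TZVP//B3LYP-D3(BJ)/def2-SVP in the gas phase. On the height of the saddle point, the blind forecast of 27.0 kcal/mol for the barrier in electronic energy above the reactant at its lowest located minimum at ωB97M-V/def2-TZVP//B3LYP-D3(BJ)/def2-SVP in the gas phase came out 3.0 kcal/mol too low. Across the step from chain to ring we find a -21.6 kcal/mol reaction energy in electronic energy between the separate, relaxed molecules of the two sides at ωB97M-V/def2-TZVP//B3LYP-D3(BJ)/def2-SVP in the gas phase. The blind forecast of -19.0 kcal/mol for the reaction energy in electronic energy between the separate, relaxed molecules of the two sides at ωB97M-V/def2-TZVP//B3LYP-D3(BJ)/def2-SVP in the gas phase came out 2.6 kcal/mol too high.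

The same saddle point carries other numbers when we keep the geometries and change the level. Side by side, the barrier in electronic energy above the reactant at its lowest located minimum in the gas phase, always with the saddle point and the minima on both sides as optimised at B3LYP-D3(BJ)/def2-SVP, comes to 25.3 kcal/mol at B3LYP-D3(BJ)/def2-SVP, 29.3 kcal/mol at M06-2X/6-311+G(d,p), 28.6 kcal/mol at M06-2X/6-31G(d), 27.8 kcal/mol at ωB97X-D/def2-SVP and 30.0 kcal/mol at ωB97M-V/def2-TZVP. Against the level of the geometry itself we can take the shifts one at a time. In electronic energy in the gas phase, the change from B3LYP-D3(BJ)/def2-SVP to ωB97X-D/def2-SVP//B3LYP-D3(BJ)/def2-SVP raises the barrier, counted from the reactant at its lowest located minimum, by 2.5 kcal/mol. In electronic energy in the gas phase, the change from B3LYP-D3(BJ)/def2-SVP to M06-2X/6-31G(d)//B3LYP-D3(BJ)/def2-SVP raises the barrier, counted from the reactant at its lowest located minimum, by 3.2 kcal/mol. With the other basis set on that functional, in electronic energy in the gas phase, the change from B3LYP-D3(BJ)/def2-SVP to M06-2X/6-311+G(d,p)//B3LYP-D3(BJ)/def2-SVP raises the barrier, counted from the reactant at its lowest located minimum, by 4.0 kcal/mol.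

Then the medium. For the polar solvent, going from the gas phase to a conductor-like polarizable continuum model of acetonitrile at B3LYP-D3(BJ)/def2-SVP, in electronic energy, moves the barrier, counted from the reactant at its lowest located minimum, by 0.1 kcal/mol, which counts as about the same, and going from the gas phase to the SMD (solvation model based on density) continuum model of acetonitrile at B3LYP-D3(BJ)/def2-SVP, in electronic energy, moves the barrier, counted from the reactant at its lowest located minimum, by 0.8 kcal/mol, which counts as about the same. For toluene, going from the gas phase to a conductor-like polarizable continuum model of toluene at B3LYP-D3(BJ)/def2-SVP, in electronic energy, moves the barrier, counted from the reactant at its lowest located minimum, by 0.0 kcal/mol, which counts as about the same, and going from the gas phase to the SMD (solvation model based on density) continuum model of toluene at B3LYP-D3(BJ)/def2-SVP, in electronic energy, moves the barrier, counted from the reactant at its lowest located minimum, by 0.8 kcal/mol, which counts as about the same.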